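The propanoyl member: `CCC(=O)[C:3]1=[CH:8][C@@H:9](c2ccccc2)[N:2]=[N:1][CH2:7]1>>CCC(=O)[C:3](/[CH:8]=[CH:9]/c1ccccc1)=[CH2:7].[N:2]#[N:1]`

The cyanomethyl member: `N#CC[C:3]1=[CH:8][C@@H:9](c2ccccc2)[N:2]=[N:1][CH2:7]1>>N#CC[C:3](/[CH:8]=[CH:9]/c1ccccc1)=[CH2:7].[N:2]#[N:1]`

Read from left to right, both reactions drawn here are of one class: each is a retro-Diels-Alder loss of dinitrogen from a 3,6-dihydropyridazine to a diene.

One group on C3 is the single change between the two structures. In the propanoyl member, C3 carries a ketone carbonyl directly, with an ethyl chain on that carbonyl. In the cyanomethyl member, C3 carries a methylene, and the cyano group hangs on that methylene.

Each reactant is a six-membered ring holding two adjacent nitrogens joined by a double bond. Going round the ring, N1 is bonded to the ring methylene C7, C7 to C3, C3 by a double bond to C8, C8 to C9, and C9, which bears a phenyl group and a hydrogen, back to N2.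

In both members, C9-N2 breaks and C7-N1 breaks, and no bond forms between atoms that were apart. C8-C3 drops to a single bond, C9-C8 rises to a double bond, C3-C7 rises to a double bond, and N1-N2 rises to a triple bond.

The changed group sits on C3. That atom keeps all its neighbours, while both of its ring bonds change order. It is bonded directly to C7, one of the two carbons that lose a bond to nitrogen, and it stands two bonds from C9, the other such carbon, through C8.

The products are dinitrogen, made of N1 and N2, and an open-chain diene. In that diene, C7 is a terminal methylene on C3, the C9-C8 double bond is trans with the phenyl group on C9, and the changed group stays on C3.

Each structure is optimised at B3LYP-D3(BJ)/def2-SVP, and the harmonic frequencies are computed on it at the same level; for either member a barrier is the height above the reactant at its lowest located minimum; no lower barrier is named where the two lie within 1.0 kcal/mol; the numbers compared are barriers at B3LYP-D3(BJ)/def2-SVP in the gas phase; the free energies are for 298.15 K, each molecule taken as an ideal gas at 1 atm.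

In electronic energy the barrier is 5.2 kcal/mol for the propanoyl member and 7.5 kcal/mol for the cyanomethyl member: the propanoyl member has the lower one, by 2.3 kcal/mol.

The propanoyl member comes to a barrier of 3.3 kcal/mol in free energy, the cyanomethyl member to one of 5.1 kcal/mol; the propanoyl member's is the lower by 1.8 kcal/mol.

The propanoyl member's barrier moves by -1.9 kcal/mol from electronic energy to free energy, the cyanomethyl member's by -2.4 kcal/mol; with its sign, as the cyanomethyl member's barrier less the propanoyl member's, the gap reads +2.3 kcal/mol and then +1.8 kcal/mol: a move of 0.5 kcal/mol.

With 315 pairs of 253 reactions of this class counted, the same change of the kind of energy moves a barrier by 1.8 kcal/mol in the median and a pair's gap by 0.4 kcal/mol, sizes without sign; eight of ten gaps move by 0.7 kcal/mol or less; counted over the 144 pairs whose gap is called in electronic energy: the same order in free energy in 120, the other order in none, too close to call in 24; the count holds this pair too.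

Turning to a further pair of the class, the gap in electronic energy stands for the gap in free energy, give or take 0.7 kcal/mol in eight cases of ten; a barrier by itself moves by 1.8 kcal/mol in the median, at least twice as far as a gap (0.4 kcal/mol); none of these numbers says how accurate the harmonic treatment is.

Here the gap moves by 0.5 kcal/mol and so lies within the 0.7 kcal/mol that eight of ten keep; and the order stands: the lower barrier is the propanoyl member's in electronic energy and in free energy.

How often such an estimate holds was counted on some computed cases of the class; for further cases it may hold less often.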